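`O=c1o[cH:8][cH:4][cH:9][cH:3]1.CC(C)[C:5](C)=[CH2:7]`

What becomes of the barrier and of the two forming bonds when the isopropyl group on C5 gives way to an acetamido group? The reaction of the isopropyl member is drawn as `O=c1o[cH:8][cH:4][cH:9][cH:3]1.CC(C)[C:5](C)=[CH2:7]>>CC(C)[C@:5]1(C)[C@H:3]2C(=O)O[C@H:8]([CH:4]=[CH:9]2)[CH2:7]1`. The ring partner `O=c1o[cH:8][cH:4][cH:9][cH:3]1` is common to both members: its C3 stands next to the carbonyl carbon and its C8 next to the ring oxygen. The alkene of the isopropyl member is `CC(C)[C:5](C)=[CH2:7]`, with isopropyl and methyl on C5 and a methylene end at C7. The acetamido member has `CC(=O)N[C:5](C)=[CH2:7]`, where the nitrogen of the acetamido group is bound to C5. Two bonds form, C3-C5 and C8-C7, and C5-C7 drops to a single bond. The varied group thus sits directly on an atom that gains a bond, and its neighbour C7 gains the other one.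

Three questions are open. How high is the barrier in each member? What happens to the bond at the substituted carbon? And what happens to the bond at the methylene end?

The level is ωB97M-V/def2-TZVP//B3LYP-D3(BJ)/def2-SVP in the gas phase and the energies are given in electronic energy, unless something else is named; a barrier is counted from the complex of the two partners. In the calculation, from the isopropyl member to the acetamido member the barrier in electronic energy above the complex of the two partners at ωB97M-V/def2-TZVP//B3LYP-D3(BJ)/def2-SVP in the gas phase goes up by 4.3 kcal/mol, from 26.3 kcal/mol to 30.6 kcal/mol.

Now the two transition states, one bond at a time. The charges are IAO charges and the bond orders are of Wiberg's kind, in the IAO basis, at B3LYP-D3(BJ)/def2-SVP. The atom bearing the varied group is C5, and C3-C5 is the bond to look at now: C3-C5 at the transition state of the isopropyl member, 2.55 Å, is shorter than that bond at the transition state of the acetamido member, 2.88 Å. At the methylene end, C8-C7 at the transition state of the isopropyl member, 2.00 Å, is longer than that bond at the transition state of the acetamido member, 1.86 Å. Which of the two bonds has come further within each member? At the transition state of the isopropyl member, C8-C7 is further along than C3-C5, and at the transition state of the acetamido member, C3-C5 is less advanced than C8-C7. Along the path, the transition state is early in both members.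

What charge sits on the reacting atoms? At the substituted carbon, the charge on C5 at the transition state of the acetamido member, 0.16 e, is more positive than that at the transition state of the isopropyl member, 0.06 e, and on its partner, the charge on C3 at the transition state of the isopropyl member, -0.23 e, is more positive than that at the transition state of the acetamido member, -0.28 e. For the atoms of the other new bond, the two members are about the same in the charge on C8 and the charge on C7, all at the transition state.

Where does the step end? Here the reaction energy in electronic energy between the minima at the two ends of the path at ωB97M-V/def2-TZVP//B3LYP-D3(BJ)/def2-SVP in the gas phase for the acetamido member, -16.0 kcal/mol, is higher than that for the isopropyl member, -24.5 kcal/mol.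

The barriers can also be read at the level of the geometries: the isopropyl member has a barrier of 23.3 kcal/mol in electronic energy above the complex of the two partners at B3LYP-D3(BJ)/def2-SVP in the gas phase for the isopropyl member, and the acetamido member shows a barrier of 26.2 kcal/mol in electronic energy above the complex of the two partners at B3LYP-D3(BJ)/def2-SVP in the gas phase for the acetamido member.

Does the C8-C7 distance at the transition state go along with the barrier here?

In this pair the lower barrier in electronic energy above the complex of the two partners at ωB97M-V/def2-TZVP//B3LYP-D3(BJ)/def2-SVP in the gas phase goes with the longer C8-C7 distance at the transition state.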